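`C[C:6](=[O:8])[N:5](O)[C:3]#N`

Notes to self on the cyano shift. The ring in which the bonds change has four atoms at the saddle point: C3, N5, C6 and O8. Read it off the labelled reaction `C[C:6](=[O:8])[N:5](O)[C:3]#N>>C/[C:6]([O:8][C:3]#N)=[N:5]\O`. In the reactant `C[C:6](=[O:8])[N:5](O)[C:3]#N` the cyano carbon C3 sits on N5, which also carries the hydroxyl group and the acetyl carbon C6. O8 is the carbonyl oxygen on C6. In the product `C/[C:6](=[N:5]\O)[O:8][C:3]#N` the cyano group hangs on O8.

Bookkeeping from the drawings: O8-C3 forms and N5-C3 breaks. C6-N5 rises to a double bond, and C6-O8 drops to a single bond. The cyano group hops from nitrogen to oxygen across the C6 bridge, and the methyl and hydroxyl groups stay where they are.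

The saddle point and the two minima beside it were optimised at B3LYP-D3(BJ)/def2-SVP; every other level named below is a single point on those structures. Open questions: how high is the barrier at the geometry's own level, what does the product end cost, and what does each other level say about the same step?

Convention for what comes next: unless something else is named, an energy here is an electronic energy at B3LYP-D3(BJ)/def2-SVP in the gas phase, and a barrier is counted from the minimum at the reactant end of the path. For the climb itself the calculation finds a barrier in electronic energy above the minimum at the reactant end of the path at B3LYP-D3(BJ)/def2-SVP in the gas phase that comes to 52.8 kcal/mol. Across the step there is a reaction energy in electronic energy between the minima at the two ends of the path at B3LYP-D3(BJ)/def2-SVP in the gas phase that comes to 14.7 kcal/mol.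

Now the dispersion term switched off. That single point has a barrier in electronic energy above the minimum at the reactant end of the path at B3LYP/def2-SVP//B3LYP-D3(BJ)/def2-SVP in the gas phase that comes to 52.2 kcal/mol. Put as a shift, at B3LYP-D3(BJ)/def2-SVP, in electronic energy, the D3(BJ) dispersion term moves the barrier, counted from the minimum at the reactant end of the path, by 0.6 kcal/mol, which counts as about the same. Its value for the product end is a reaction energy in electronic energy between the minima at the two ends of the path at B3LYP/def2-SVP//B3LYP-D3(BJ)/def2-SVP in the gas phase that comes to 14.1 kcal/mol.

Next level in line. Here the step shows a barrier in electronic energy above the minimum at the reactant end of the path at M06-2X/def2-TZVP//B3LYP-D3(BJ)/def2-SVP in the gas phase that comes to 52.3 kcal/mol, alongside a reaction energy in electronic energy between the minima at the two ends of the path at M06-2X/def2-TZVP//B3LYP-D3(BJ)/def2-SVP in the gas phase that comes to 11.5 kcal/mol. Against the geometry's own level, going from B3LYP-D3(BJ)/def2-SVP to M06-2X/def2-TZVP//B3LYP-D3(BJ)/def2-SVP, in electronic energy in the gas phase, moves the barrier, counted from the minimum at the reactant end of the path, by 0.5 kcal/mol, which counts as about the same.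

One level is left. It yields a barrier in electronic energy above the minimum at the reactant end of the path at ωB97M-V/def2-TZVP//B3LYP-D3(BJ)/def2-SVP in the gas phase that comes to 51.0 kcal/mol, and with it a reaction energy in electronic energy between the minima at the two ends of the path at ωB97M-V/def2-TZVP//B3LYP-D3(BJ)/def2-SVP in the gas phase that comes to 12.8 kcal/mol. As for the shift, going from B3LYP-D3(BJ)/def2-SVP to ωB97M-V/def2-TZVP//B3LYP-D3(BJ)/def2-SVP, in electronic energy in the gas phase, lowers the barrier, counted from the minimum at the reactant end of the path, by 1.9 kcal/mol.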